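Two bonds change in `C1CC1[S-:3].C[S:5][S:9]C1CCCC1>>C[S:5][S:3]C1CC1.C1CCC([S-:9])C1`: S3-S5 forms and S5-S9 breaks. The step drawn here, read from left to right, is a thiol-disulfide exchange, in which a thiolate attacks one sulfur of a disulfide and the other sulfur leaves as a thiolate. This calculation treats one thiolate anion and one disulfide in a continuum model of the solvent, with no explicit solvent molecule and with no thiol or added base. Partner A is `[S-:3]C1CC1`, which bears S3, and partner B is `C[S:5][S:9]C1CCCC1`, which bears S5 and S9.

Now the groups. I read the structures before any number. Partner A carries a three-membered carbon ring. Partner B carries a five-membered carbon ring and a methyl group. The methyl group is on S5. The ring is on S9. S5 is the sulfur that changes its neighbour. S3 bears the formal negative charge on the left of the arrow, and S9 bears it on the right. The rings and the methyl group stay as drawn on both sides.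

I write down what is open. How long are the two sulfur-sulfur bonds at the saddle point? How far has each come? Which partner gives electrons, and what does the bending cost?

I start with the lengths. The optimised structure has S3-S5 at 2.46 Å and S5-S9 at 2.56 Å at the transition state. The ends of the path give the scale: S5-S9 at 2.09 Å at the reactant end of the path, and S3-S5 at 2.10 Å at the product end of the path.

Lengths alone leave me short, so I turn to bond orders and charges. The charges are IAO charges and the bond orders are of Wiberg's kind, in the IAO basis, at B3LYP-D3(BJ)/ma-def2-SVP (with p functions on hydrogen). How far has each bond come? S3-S5 has covered 53% of the way to its product bond order at the transition state, and S5-S9 has covered 55% of the way to its product bond order. Where does the saddle point stand between the two ends? The saddle point is central, with a synchronicity of 0.98 at the transition state. What does the path look like on either side of it? The path runs in two stages through a single transition state, with no minimum between them.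

Next, the electrons. Which way do they go? Partner A has given up 0.56 e of charge at the transition state, and partner B has taken up 0.56 e of charge at the transition state. I check this atom by atom. The attacking sulfur shows a charge of -0.87 e on S3 at the reactant end of the path and then a charge of -0.37 e on S3 at the transition state. The leaving sulfur shows a charge of -0.03 e on S9 at the reactant end of the path and then a charge of -0.49 e on S9 at the transition state. Which pairing of orbitals has the narrower gap? The gap from the HOMO of partner A to the LUMO of partner B at B3LYP-D3(BJ)/ma-def2-SVP (with p functions on hydrogen), 4.0 eV, is smaller than the gap from the HOMO of partner B to the LUMO of partner A at B3LYP-D3(BJ)/ma-def2-SVP (with p functions on hydrogen), 7.2 eV.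

Now I need energies, and with them the convention. The setting, unless another is named: electronic energy, ωB97M-V/def2-TZVP//B3LYP-D3(BJ)/ma-def2-SVP (with p functions on hydrogen), a conductor-like polarizable continuum model of water, with a barrier measured from the complex of the two partners; the geometries were optimised in that medium too. What does it cost to bend each partner into shape? The electronic distortion energy of partner B at B3LYP-D3(BJ)/ma-def2-SVP (with p functions on hydrogen) in a conductor-like polarizable continuum model of water, 20.7 kcal/mol, is larger than that of partner A, 0.2 kcal/mol. Beside it stands an electronic interaction energy of -19.1 kcal/mol between the two distorted partners at the transition state at B3LYP-D3(BJ)/ma-def2-SVP (with p functions on hydrogen) in a conductor-like polarizable continuum model of water.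

How high is the climb? The calculation gives a barrier of 15.1 kcal/mol in electronic energy above the complex of the two partners at ωB97M-V/def2-TZVP//B3LYP-D3(BJ)/ma-def2-SVP (with p functions on hydrogen) in a conductor-like polarizable continuum model of water. Where does the step end? I close the step with a reaction energy that comes to 1.7 kcal/mol in electronic energy between the minima at the two ends of the path at ωB97M-V/def2-TZVP//B3LYP-D3(BJ)/ma-def2-SVP (with p functions on hydrogen) in a conductor-like polarizable continuum model of water.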